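`CC(C)/[CH:9]=[S+:6]/[O-:2].C/[CH:4]=[CH:3]/C(F)(F)F>>CC(C)[C@H:9]1[S:6][O:2][C@H:3](C(F)(F)F)[C@H:4]1C`

`CC(C)/[CH:9]=[S+:6]/[O-:2].C/[CH:4]=[CH:3]/c1ccco1>>CC(C)[C@@H:9]1[S:6][O:2][C@@H:3](c2ccco2)[C@@H:4]1C`

Read from left to right, both reactions drawn here are of one class: each is a 1,3-dipolar cycloaddition of a sulfine (a thiocarbonyl oxide) to an alkene.

Both reactions start from the same sulfine, whose chain runs from C9 through S6 to O2: C9 bears one hydrogen and an isopropyl group, S6 carries the formal positive charge and O2 the formal negative charge. Both alkenes carry a methyl group on C4, and their double bond C4-C3 is drawn trans. In the trifluoromethyl member and the 2-furyl member alike, two new bonds form: C9-C4 forms between the carbon end of the sulfine and the alkene carbon with the methyl group, and O2-C3 forms between the oxygen end and the second alkene carbon. No bond breaks as drawn; C9-S6 drops to a single bond, and C4-C3 drops to a single bond. The one group changed stands directly on C3, an atom that gains a bond: a carbon with three fluorine atoms in the trifluoromethyl member, a 2-furyl group in the 2-furyl member. The 2-furyl group is a ring of five atoms, four carbons and one oxygen, attached through the carbon next to that oxygen. Each product is an uncharged, saturated ring of five atoms, C9, S6, O2, C3 and C4, with the isopropyl group on C9, the methyl group on C4 and the changed group on C3.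

Both members' barriers are counted from the separated molecules; the geometries come from the gas phase for both media; at 1.0 kcal/mol or less a gap counts as too close to call; the numbers compared are electronic energies at B3LYP-D3(BJ)/def2-SVP. Each member's transition state is the endo one; the exo paths are not compared here. Endo and exo go by the alkene's methyl group here, and not by its trifluoromethyl or aryl group. The trifluoromethyl member's barrier stands at 9.6 kcal/mol and the 2-furyl member's at 6.3 kcal/mol in the gas phase; between the two lies a gap of 3.3 kcal/mol, the 2-furyl member being the lower. The barriers in a conductor-like polarizable continuum model of toluene are 10.8 kcal/mol for the trifluoromethyl member and 7.1 kcal/mol for the 2-furyl member; the gap is 3.7 kcal/mol, and the lower barrier is the 2-furyl member's. The trifluoromethyl member's barrier moves by +1.2 kcal/mol from the gas phase to the conductor-like model of toluene, the 2-furyl member's by +0.8 kcal/mol: the gap (the 2-furyl member's barrier less the trifluoromethyl member's) goes from -3.3 kcal/mol to -3.7 kcal/mol and so moves by 0.4 kcal/mol. Across 436 counted pairs of 356 reactions in this class, the same change of medium moves a barrier by 1.2 kcal/mol in the median and a pair's gap by 0.3 kcal/mol, sizes without sign; eight of ten gaps move by 0.6 kcal/mol or less; counted over the 297 pairs whose gap is called in the gas phase: the same order in the conductor-like model of toluene in 272, the other order in none, too close to call in 25; this pair is one of those counted. For a further pair of this class, the gap in the gas phase stands for the gap in the conductor-like model of toluene, give or take 0.6 kcal/mol in eight cases of ten; a single barrier is another matter: its median move, 1.2 kcal/mol, is at least twice the gap's, 0.3 kcal/mol; these numbers are on the change of medium alone, not on how true the continuum model is. This pair's gap moves by 0.4 kcal/mol, within the allowance of 0.6 kcal/mol; the 2-furyl member has the lower barrier in the gas phase and in the conductor-like model of toluene alike: the order holds.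

How often such an estimate holds was counted on some computed cases of the class; for further cases it may hold less often.

Oxidised sulfur needs a larger basis than def2-SVP. The gas-phase barriers are better taken from ωB97M-V/def2-TZVP, which on the same geometries gives 21.7 kcal/mol for the trifluoromethyl member and 18.4 kcal/mol for the 2-furyl member.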